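What exactly happens, bond by bond, in this step: `Cl[B-:3](Cl)([CH2:5][CH:6]=[CH2:2])[N+:1](C1CC1)=[CH2:7]>>Cl[B:3](Cl)[N:1](C1CC1)[CH2:7][CH2:2][CH:6]=[CH2:5]`?

Start with the ring of six atoms in which the bonds change: B3, C5, C6, C2, C7, N1, and back to B3. On the left, B3 carries two chlorine atoms and the allyl chain, attached through C5, and it is also bonded to N1. N1 bears the cyclopropyl group and is double-bonded to C7. The allyl chain ends in a double bond between C6 and C2. On the right, C2 is bonded to C7, B3 has lost C5, and the double bond now lies between C5 and C6.

The step drawn here, read from left to right, is a transfer of the allyl group from boron to the imine carbon within the adduct of an allylborane with an imine, over a ring of six, giving an aminoborane.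

Two bonds carry the drawn change: C2-C7 forms and C5-B3 breaks. C6-C5 rises to a double bond, while C2-C6 and N1-C7 each drop to a single bond. What do the two main bonds look like at the top of the path, and which of them moves first?

The calculation locates a saddle point with a single imaginary frequency of 439i cm-1 and lengths of 2.01 Å for C2-C7 and 1.79 Å for C5-B3 at the transition state. The six ring atoms there lie roughly as in the chair form of cyclohexane. For scale, the new bond ends at a C2-C7 distance of 1.54 Å at the product end of the path, and the old one starts from a C5-B3 distance of 1.63 Å at the reactant end of the path.

To follow the bonds through the ring, note that bond orders are Wiberg bond orders in the IAO basis and charges are IAO charges, at B3LYP-D3(BJ)/def2-SVP. How far has each bond come? C2-C7 has covered 48% of the way to its product bond order at the transition state, and C5-B3 has covered 27% of the way to its product bond order. What about the other ring bonds at that point? The structure has a bond order of 1.29 for C6-C5, a bond order of 1.44 for C2-C6 and a bond order of 1.36 for N1-C7.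

Which bond moves first? Along the path C2-C7 changes before C5-B3, and the path runs in one stage. Where does the saddle point lie between the two ends? On average the two forming and breaking bonds stand at 38% of their change in bond order at the transition state, and the saddle point is early.

Now for the energies: how high is the climb, and where does the step end? Energies are given in free energy (low modes after Grimme, 1 atm) at ωB97X-D/def2-SVP//B3LYP-D3(BJ)/def2-SVP in the gas phase and a barrier is counted from the reactant at its lowest located minimum, unless something else is named. The step has a barrier that comes to 9.9 kcal/mol above the reactant at its lowest located minimum, in free energy (low modes after Grimme, 1 atm) at ωB97X-D/def2-SVP//B3LYP-D3(BJ)/def2-SVP in the gas phase. Its end point comes with a reaction energy of -23.4 kcal/mol between the reactant and the product, each at its lowest located minimum, in free energy (low modes after Grimme, 1 atm) at ωB97X-D/def2-SVP//B3LYP-D3(BJ)/def2-SVP in the gas phase.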